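`C[N:4]([C:2](C(F)(F)F)=[O:9])[Si:6](C)(C)C`

Groups first, as drawn: N4 bears a methyl group and the trimethylsilyl group built around Si6, and C2 bears the trifluoromethyl group, in `C[N:4]([C:2](C(F)(F)F)=[O:9])[Si:6](C)(C)C>>C/[N:4]=[C:2](\C(F)(F)F)[O:9][Si:6](C)(C)C`. As drawn, from left to right, this step is a 1,3-shift of a silyl group from nitrogen to oxygen. The left molecule is a trifluoroacetamide whose nitrogen, N4, has three neighbours: its methyl group, the carbonyl carbon C2 and Si6. O9 is the carbonyl oxygen, and C2 is its single neighbour, joined to it by a double bond. The right molecule is a silyl imidate. Here N4 has two neighbours, its methyl group and C2, and O9 also has two, C2 and Si6. On the product side, one new bond stands in the drawing: Si6-O9 forms. On the reactant side, one bond is gone from the product: Si6-N4 breaks. Between the same atoms that frame the shift, N4-C2 rises to a double bond and C2-O9 drops to a single bond. Si6 is a silicon with three methyl groups and one further partner: N4 on the left, O9 on the right. In the product as drawn, the methyl group on N4 and O9 lie on opposite sides of N4-C2. Reaction energies are differences between the reactant and the product, each at its lowest located minimum; electronic energies in the gas phase are used throughout; both levels are run on one set of geometries, from B3LYP-D3(BJ)/def2-SVP. This step's reaction energy reads 1.8 kcal/mol at B3LYP/def2-SVP and 3.9 kcal/mol at B3LYP-D3(BJ)/def2-SVP; that is a shift of +2.1 kcal/mol. Within the class, over 198 counted steps, the median shift is +1.9 kcal/mol, with eight of ten between +1.0 kcal/mol and +3.6 kcal/mol; this step, one of those counted, lies inside that span. For a further step in this class, its reaction energy at B3LYP/def2-SVP plus 1.9 kcal/mol stands for the one at B3LYP-D3(BJ)/def2-SVP, with a margin of 1.7 kcal/mol (how far that span reaches from its median); the margin tells how well the one level can stand in for the other in this class, not how accurate either is. On this step: 1.8 kcal/mol plus 1.9 kcal/mol gives 3.7 kcal/mol; the calculation at B3LYP-D3(BJ)/def2-SVP has 3.9 kcal/mol; the difference, 0.2 kcal/mol, is inside the margin.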